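`N#C[C:4]([CH:9]=[CH2:2])=[CH2:7].C[C:8]([N+](=O)[O-])=[CH2:1]`

Six atoms carry every change in this step: C2, C9, C4 and C7 of the diene `N#C[C:4]([CH:9]=[CH2:2])=[CH2:7]`, and C8 and C1 of its partner `C[C:8]([N+](=O)[O-])=[CH2:1]`. At the saddle point these reacting atoms form a ring of six atoms, and its shape is exo.

What has to happen, read from the drawings alone? C2-C8 forms and C7-C1 forms. C9-C4 rises to a double bond. C2-C9 drops to a single bond, C4-C7 drops to a single bond, and C8-C1 drops to a single bond. C4 keeps its cyano group. C8 keeps its methyl group and its nitro group. The result is `C[C@]1([N+](=O)[O-])CC=C(C#N)CC1`, a cyclohexene.

A sceptic stops here. The drawings say which bonds change and are silent on the price. How high is the saddle point, and counted from where? Before any figure can mean something, its convention has to be fixed: the level is B3LYP-D3(BJ)/def2-SVP in the gas phase and the energies are given in electronic energy, unless something else is named; a barrier is counted from the separated molecules. That level is also the one at which the saddle point and the minima on both sides were optimised; every other level named below is a single point on those structures.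

With the convention fixed, the step comes out with a 9.4 kcal/mol barrier in electronic energy above the separated molecules at B3LYP-D3(BJ)/def2-SVP in the gas phase. What lies on the far side of it? The product side closes the account with a reaction energy in electronic energy between the separate, relaxed molecules of the two sides at B3LYP-D3(BJ)/def2-SVP in the gas phase that comes to -50.3 kcal/mol.

Is this barrier a property of the step, or of the level that produced it? That can be asked one level at a time. Keep the name of the method and change the basis set: set against B3LYP-D3(BJ)/def2-SVP, B3LYP-D3(BJ)/def2-TZVP//B3LYP-D3(BJ)/def2-SVP raises the barrier, counted from the separated molecules, by 3.8 kcal/mol, both in electronic energy in the gas phase. There the product side has a reaction energy in electronic energy between the separate, relaxed molecules of the two sides at B3LYP-D3(BJ)/def2-TZVP//B3LYP-D3(BJ)/def2-SVP in the gas phase that comes to -42.3 kcal/mol.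

Next comes a level with another name: set against B3LYP-D3(BJ)/def2-SVP, M06-2X/6-311+G(d,p)//B3LYP-D3(BJ)/def2-SVP raises the barrier, counted from the separated molecules, by 4.5 kcal/mol, both in electronic energy in the gas phase. Its companion is a reaction energy in electronic energy between the separate, relaxed molecules of the two sides at M06-2X/6-311+G(d,p)//B3LYP-D3(BJ)/def2-SVP in the gas phase that comes to -51.7 kcal/mol.

One level remains to be asked: set against B3LYP-D3(BJ)/def2-SVP, ωB97X-D/6-311+G(d,p)//B3LYP-D3(BJ)/def2-SVP raises the barrier, counted from the separated molecules, by 6.2 kcal/mol, both in electronic energy in the gas phase. For the product side this level has a reaction energy in electronic energy between the separate, relaxed molecules of the two sides at ωB97X-D/6-311+G(d,p)//B3LYP-D3(BJ)/def2-SVP in the gas phase that comes to -52.8 kcal/mol.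

What does a reader who quotes a barrier for this saddle point have to say along with it? Side by side, the barrier in electronic energy above the separated molecules in the gas phase, always with the saddle point and the minima on both sides as optimised at B3LYP-D3(BJ)/def2-SVP, comes to 9.4 kcal/mol at B3LYP-D3(BJ)/def2-SVP, 13.2 kcal/mol at B3LYP-D3(BJ)/def2-TZVP, 13.9 kcal/mol at M06-2X/6-311+G(d,p) and 15.6 kcal/mol at ωB97X-D/6-311+G(d,p).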